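`NC(=O)[CH2:6][CH2:4][O:9][CH:8]=[O:2]`

H6-O2, H6-C6 and C4-O9 are the bonds to settle in `NC(=O)[CH2:6][CH2:4][O:9][CH:8]=[O:2]>>NC(=O)[CH:6]=[CH2:4].[O:9]=[CH:8][OH:2]`. The step drawn here, read from left to right, is an ester pyrolysis (syn elimination of an acid from a carboxylic or carbonic ester). On the left stands one molecule, `NC(=O)[CH2:6][CH2:4][O:9][CH:8]=[O:2]`, a formate ester: O9 ties the formyl carbon C8 to the methylene carbon C4, and C8 carries the carbonyl oxygen O2. H6 sits on C6, the carbon bonded to C4. On the right stand two molecules, acrylamide `NC(=O)[CH:6]=[CH2:4]` and formic acid `[O:9]=[CH:8][OH:2]`. New on the product side is H6-O2, on the oxygen that was the carbonyl oxygen of the ester. Gone are H6-C6 and C4-O9. C6-C4 rises to a double bond in acrylamide. In formic acid O9-C8 rises to a double bond and C8-O2 drops to a single bond. The one substituent at the reacting atoms is the primary amide group on C6; C8 bears a plain hydrogen. At the transition state the reacting atoms form a ring of six atoms, with the amide carbonyl in the s-cis shape: its oxygen is on the same side of its bond to C6 as the forming double bond C6-C4. Throughout this class one molecule becomes two; each reaction energy is the difference between the separate, relaxed molecules of the two sides: what the product side has, less what the reactant side has; energies, geometries and harmonic frequencies alike come from B3LYP-D3(BJ)/def2-SVP, gas phase; 298.15 K, every species an ideal gas at 1 atm. A correction of -15.4 kcal/mol leads from this step's reaction energy of 19.9 kcal/mol in electronic energy to 4.5 kcal/mol in free energy. By itself the entropy term is -12.6 kcal/mol: each of the two products has translation and rotation of its own, where the one reactant had a single share; beside the entropy term stands -2.8 kcal/mol of zero-point energy and thermal enthalpy. Class aside, over 8,144 computed steps in which one molecule becomes two, none larger than 24 non-hydrogen atoms, the median of the corrections is -15.1 kcal/mol and four in five fall between -17.1 kcal/mol and -13.3 kcal/mol; a step of an unknown class can go by this: take 15.1 kcal/mol off its electronic reaction energy, give or take 2.0 kcal/mol. The margin is too narrow for some kinds of splitting, though, which take off about 18 kcal/mol. For the 226 steps counted in this class alone the correction has a median of -14.9 kcal/mol and spans -15.9 kcal/mol to -14.0 kcal/mol in four cases of five; the step told here stands inside that range. The reaction energy in free energy of a further step of this class is estimated by its electronic reaction energy less 14.9 kcal/mol, the margin being 1.0 kcal/mol, as far as that range reaches from the median; the two margins come from how far the corrections scatter; the error of the level itself is in neither. For this step the count of molecules alone leads to 4.8 kcal/mol, the calculation to 4.5 kcal/mol: a gap of 0.3 kcal/mol, inside the count's margin of 2.0 kcal/mol. By the class's rule the estimate is 19.9 kcal/mol less 14.9 kcal/mol, or 5.0 kcal/mol: a gap of 0.5 kcal/mol to the computed 4.5 kcal/mol, inside that rule's margin of 1.0 kcal/mol; of the two the rule by the count of molecules lands nearer.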